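On the left of `CCC[C:5]#[N+:1][S-:6].c1cc([C:7]#[CH:4])ccn1>>CCC[c:5]1[n:1][s:6][cH:4][c:7]1-c1ccncc1`, a propyl group sits on C5, and C5 is triply bonded to N1, which bears the formal positive charge; S6, bonded to N1, bears the formal negative charge. In the second molecule, C7 carries the pyridine ring and the terminal C4 carries a hydrogen. On the right, S6 is bonded to N1 and C4, while C5 keeps the propyl group and C7 keeps the pyridine ring. As drawn, then, two bonds form: C5-C7 joins the two carbons that bear substituents, and S6-C4 joins sulfur to the carbon that bears hydrogen. The product contains a five-membered ring of C5, N1, S6, C4 and C7, with the propyl group and the pyridine ring on neighbouring ring atoms.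

The step drawn here, read from left to right, is a 1,3-dipolar cycloaddition of a nitrile sulfide to an alkyne.

The saddle point and the minima on both sides were optimised at B3LYP-D3(BJ)/def2-SVP in gas phase, and every other level discussed here is a single point on those geometries. The discussion concerns this one saddle point and this one reaction energy at three levels. How high is the barrier at the level of the geometry? What does the reaction energy come to? How far do both numbers differ from one level to the next?

Barriers are counted from the separated molecules; unless something else is named they are given in electronic energy, in the gas phase, at B3LYP-D3(BJ)/def2-SVP. For the geometry's own level, the calculation finds a 4.0 kcal/mol barrier in electronic energy above the separated molecules at B3LYP-D3(BJ)/def2-SVP in the gas phase. Beside this barrier stands a reaction energy in electronic energy between the separate, relaxed molecules of the two sides at B3LYP-D3(BJ)/def2-SVP in the gas phase that comes to -79.2 kcal/mol.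

The single points begin with B3LYP/def2-SVP. On the same structures, the computed value is a 14.2 kcal/mol barrier in electronic energy above the separated molecules at B3LYP/def2-SVP//B3LYP-D3(BJ)/def2-SVP in the gas phase. The step also has a reaction energy in electronic energy between the separate, relaxed molecules of the two sides at B3LYP/def2-SVP//B3LYP-D3(BJ)/def2-SVP in the gas phase that comes to -69.1 kcal/mol. Going from B3LYP-D3(BJ)/def2-SVP to B3LYP/def2-SVP//B3LYP-D3(BJ)/def2-SVP, in electronic energy in the gas phase, raises the barrier, counted from the separated molecules, by 10.2 kcal/mol.

The remaining level is PBE0-D3(BJ)/def2-SVP. Its single points yield a 3.0 kcal/mol barrier in electronic energy above the separated molecules at PBE0-D3(BJ)/def2-SVP//B3LYP-D3(BJ)/def2-SVP in the gas phase. For the overall step, there is a reaction energy in electronic energy between the separate, relaxed molecules of the two sides at PBE0-D3(BJ)/def2-SVP//B3LYP-D3(BJ)/def2-SVP in the gas phase that comes to -89.5 kcal/mol. Going from B3LYP-D3(BJ)/def2-SVP to PBE0-D3(BJ)/def2-SVP//B3LYP-D3(BJ)/def2-SVP, in electronic energy in the gas phase, moves the barrier, counted from the separated molecules, by 1.0 kcal/mol, which counts as about the same.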